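Read off the structures as drawn, `C[C:1]#[N+:5][CH-:8]/[C:4](C1CCCC1)=[N:9]/C>>C[c:1]1[n:5][cH:8][c:4](C2CCCC2)[n:9]1C` has a methyl group on C1, a cyclopentyl group on C4 and a methyl group on N9, and C8 bears one hydrogen. The step drawn here, read from left to right, is a ring closure of a C-imidoyl nitrile ylide to an imidazole. The five reacting atoms stand in an open chain in the order C1, N5, C8, C4, N9, with the cyclopentyl group as a branch at C4. At one end of the chain, C1 is bonded to its methyl carbon and, by a triple bond, to N5. N5 carries the formal positive charge and has two neighbours, C1 and C8. C8 carries the formal negative charge, and single bonds as drawn link it to N5 and to C4. C4 has three neighbours, C8, the ring carbon of the cyclopentyl group and N9, and its link to N9 is a double bond. At the other end of the chain, N9 has two neighbours, C4 and its methyl carbon. The two formal charges cancel, and the reactant is neutral overall. One bond forms in this step: C1-N9 closes the ring by joining the two ends of the chain. No bond breaks. C8-C4 rises to a double bond, C4-N9 drops to a single bond, and C1-N5, a triple bond in the reactant, is a double bond in a Kekulé drawing of the product. The product, `C[c:1]1[n:5][cH:8][c:4](C2CCCC2)[n:9]1C`, holds a new ring of five atoms and no formal charges; N9 now bears C1, C4 and its methyl group, and C1 bears N5, N9 and its methyl group. Both barriers are electronic energies in the gas phase, counted from the reactant at its lowest located minimum, on geometries from B3LYP-D3(BJ)/def2-SVP. This step's barrier reads 2.3 kcal/mol at M06-2X/def2-TZVP and 1.0 kcal/mol at ωB97M-V/def2-TZVP, a move by -1.3 kcal/mol. Over 40 steps of the class, computed alike, that change has a median of -1.4 kcal/mol; its middle eight tenths run from -1.9 kcal/mol to +1.0 kcal/mol: this step lies inside that span. What to allow for on a next step of this class computed alike: 2.4 kcal/mol around the barrier at M06-2X/def2-TZVP with the class's median added, as in eight of ten or more of these steps. For this step the sum is 0.9 kcal/mol and the barrier at ωB97M-V/def2-TZVP 1.0 kcal/mol: 0.1 kcal/mol apart, within the allowance; taken as it is, the barrier at M06-2X/def2-TZVP misses that at ωB97M-V/def2-TZVP by 1.3 kcal/mol; this step is itself among the 40 steps counted.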